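We begin with what the forecaster could see, and what it could not. It had the two structures on the board, the bonds that change, the level, the medium and the question. It had no number from the calculation: no energy, no distance, no bond order. Here is the step as drawn, with the reacting atoms labelled: `COC(OC)/[C:2](C)=[S+:3]/[O-:6].CC(=O)[C:1]#[CH:5]>>COC(OC)[C@:2]1(C)[S:3][O:6][C:1](C(C)=O)=[CH:5]1`.

The step drawn here, read from left to right, is a 1,3-dipolar cycloaddition of a sulfine (a thiocarbonyl oxide) to an alkyne.

Partner A is `COC(OC)/[C:2](C)=[S+:3]/[O-:6]`, which bears C2, S3 and O6, and partner B is `[CH:5]#[C:1]C(C)=O`, which bears C1 and C5.

Let us read the drawing. C2 carries a methyl group and a dimethoxymethyl group, and a double bond joins it to S3, which bears a formal plus charge. O6 is attached to S3 and bears a formal minus charge. In the other molecule a triple bond joins C1 to C5; C1 carries the acetyl group and C5 carries the hydrogen. Two bonds form, C2-C5 and O6-C1. The product holds a ring of five atoms: C2, S3, O6, C1 and C5. C2-S3 drops to a single bond, and C5-C1 drops to a double bond. S3-O6 is drawn single on both sides, and we leave it to the bond orders.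

What would somebody make of this drawing alone? The forecaster reasoned that the acetyl group on C1 would draw electron density from the alkyne and leave C5 as its electrophilic end. It expected C2 to act as the electron-rich end of the dipole. The forecaster mistook O6 for a softer terminus, though oxygen is the harder end of a sulfine; it judged O6 less committed, and it expected the O6-C1 bond to trail. The forecaster guessed a separate length for each forming bond, with C2-C5 the shorter of the two. Both bonds should still stand well short of their product values at the saddle point. The forecaster concluded that the transition state would be early. For the climb, the forecaster argued that the alkyne would distort less readily than an alkene and that O6 would be a weak nucleophile. It reasoned that a good electronic match with the alkyne would balance these costs. The forecaster then guessed one figure for the barrier above the separated molecules.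

Now to the calculation. It locates a saddle point with a single imaginary frequency of 406i cm-1. We take the forming bonds one at a time, starting with the carbon-carbon contact. The optimised structure has C2-C5 at 2.06 Å at the transition state. The forecast of 2.20 Å for C2-C5 came out 0.14 Å too long, which counts as a hit. The carbon-oxygen contact is the next one to read, and here the calculation places O6-C1 at 2.39 Å. The forecast of 2.45 Å for O6-C1 came out 0.06 Å too long, which counts as a hit. Beside these we write the finished ring, which has C2-C5 at 1.51 Å at the product end of the path and O6-C1 at 1.36 Å.

Distances are one ruler, and we also want a count of how far each bond has come. By bond order is meant the Wiberg bond order in the IAO basis, by charge the IAO charge, at B3LYP-D3(BJ)/def2-SVP. The two forming bonds show a bond order of 0.42 for C2-C5 at the transition state and a bond order of 0.21 for O6-C1. The three other bonds on our list show a bond order of 1.25 for C2-S3, a bond order of 2.43 for C5-C1 and a bond order of 1.19 for S3-O6. Counted along the path, C2-C5 has made 41% of its change in bond order, and O6-C1 has made 19% of its change in bond order. The two forming bonds have made 30% of their change in bond order on average. The blind forecast that the transition state would be early holds: the saddle point is early.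

We follow the path next. Along the path the bonds change in one stage, and along the path C2-C5 changes before O6-C1. Along the imaginary mode, C2-C5 makes up 79% of the stretching of the two forming bonds in the imaginary mode, and O6-C1 makes up 21% of the stretching of the two forming bonds in the imaginary mode.

What about the charges on the atoms that meet? At the oxygen terminus we set -0.79 e on O6 at the reactant end of the path beside -0.72 e on O6 at the transition state. Its partner atom has -0.07 e on C1 at the reactant end of the path beside -0.01 e on C1 at the transition state. For the carbon-carbon pair we write -0.22 e on C2 at the reactant end of the path beside -0.12 e on C2 at the transition state, and then -0.19 e on C5 at the reactant end of the path beside -0.21 e on C5 at the transition state.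

That leaves the energies, the last column on the board. The level is ωB97M-V/def2-TZVP//B3LYP-D3(BJ)/def2-SVP in the gas phase and the energies are given in electronic energy, unless something else is named; a barrier is counted from the separated molecules. Let us write down the frontier orbitals. Partner A has the HOMO of partner A at -6.5 eV at B3LYP-D3(BJ)/def2-SVP and the LUMO of partner A at -2.0 eV at B3LYP-D3(BJ)/def2-SVP. Partner B has the HOMO of partner B at -7.4 eV at B3LYP-D3(BJ)/def2-SVP and the LUMO of partner B at -1.8 eV at B3LYP-D3(BJ)/def2-SVP. The gap from the HOMO of partner B to the LUMO of partner A at B3LYP-D3(BJ)/def2-SVP, 5.4 eV, is larger than the gap from the HOMO of partner A to the LUMO of partner B at B3LYP-D3(BJ)/def2-SVP, 4.7 eV. Between the starting molecules and the ring the calculation gives a reaction energy of -55.5 kcal/mol in electronic energy between the separate, relaxed molecules of the two sides at ωB97M-V/def2-TZVP//B3LYP-D3(BJ)/def2-SVP in the gas phase.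

Now the climb itself. With the saddle point and the minima on both sides kept as optimised at B3LYP-D3(BJ)/def2-SVP, the barrier in electronic energy above the separated molecules in the gas phase comes to 6.7 kcal/mol at B3LYP-D3(BJ)/def2-SVP, 12.4 kcal/mol at M06-2X/6-311+G(d,p), 12.1 kcal/mol at ωB97X-D/def2-SVP, 20.7 kcal/mol at ωB97X-D/def2-TZVP and 18.0 kcal/mol at ωB97M-V/def2-TZVP. The blind forecast of 17.0 kcal/mol for the barrier in electronic energy above the separated molecules at ωB97M-V/def2-TZVP//B3LYP-D3(BJ)/def2-SVP in the gas phase came out 1.0 kcal/mol too low, which counts as a hit.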